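`C[O:4][C@H:2](O)[CH2:6][OH:9]`

Reading the drawing: C2 carries the methoxy group through O4, a second oxygen as a hydroxyl group, and one hydrogen, and it is drawn as a defined stereocentre; right next to it sits C6, a methylene carbon bearing the hydroxyl group of O9: `C[O:4][C@H:2](O)[CH2:6][OH:9]>>C[O:4][CH2:6][CH:2](O)[OH:9]`.

The class of this step gathers steps that start from one molecule, drawn from two public data sets and recomputed alike, in each of which, as here, two carbon-oxygen bonds form and two carbon-oxygen bonds break. Of a structure only the changing bonds, and which of them have an atom in common, decide on membership; 9 non-hydrogen atoms is the largest member's size.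

The reactant is a hemiacetal, one small open chain with three oxygens on two carbons and the methyl group out on O4. C2-O4 breaks and C6-O9 breaks; C2-O9 forms and C6-O4 forms. O4 and O9 start on neighbouring carbons and trade places across them. At the saddle point C2, O4, C6 and O9 form a ring of four atoms. The product is a geminal diol: the new bonds give C2 two hydroxyl groups and one hydrogen, and give C6 the methoxy group on its methylene carbon. C2 is no stereocentre in the product as drawn, its two hydroxyl groups being alike.

The geometries come from B3LYP-D3(BJ)/def2-SVP; the barriers, electronic energies in the gas phase, count from the minimum at the reactant end of the path. From M06-2X/def2-TZVP to ωB97M-V/def2-TZVP this step's barrier goes from 90.8 kcal/mol to 85.2 kcal/mol: by -5.6 kcal/mol. Eight of ten of the 127 steps of its class computed alike show a move between -6.3 kcal/mol and -3.8 kcal/mol, with a median of -5.4 kcal/mol: this step lies inside that span. For a next step computed alike expect the barrier at ωB97M-V/def2-TZVP within 1.6 kcal/mol of its barrier at M06-2X/def2-TZVP plus the class's median: the sum lay that near in eight of ten or more of the steps counted. With nothing added this step's barriers at M06-2X/def2-TZVP and at ωB97M-V/def2-TZVP lie 5.6 kcal/mol apart; the class's median added gives a sum of 85.4 kcal/mol, 0.2 kcal/mol away: within the allowance. The 127 steps counted include this step.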